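Here is our step for today, exactly as drawn: `CC(=O)c1ccc([C:8]2=[CH:3][C:4](=O)[C@H:2]2C)cc1>>CC(=O)c1ccc(/[C:8]([CH:3]=[C:4]=O)=[CH:2]/C)cc1`. What comes to mind when all you have are these structures? The forecaster thought that two motions would matter most: the stretching of C4-C2 and the twist of the carbon bearing the methyl group.

As drawn, from left to right, this step is an electrocyclic ring opening of a cyclobutenone to a vinylketene.

Now read the drawing with me, atom by atom. The four-membered ring holds C2, C3, C4 and C8. C4 carries the carbonyl oxygen, C2 carries the methyl group, and C8 carries the benzene ring with its acetyl group in the para position. C8 and C3 share the ring double bond. One bond breaks, and that is C4-C2. On the right-hand side C4-C3 rises to a double bond, which gives the ketene end of the chain. C8-C2 rises to a double bond as well, and C3-C8 drops to a single bond.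

How high should the climb be? The forecaster reasoned that the forming ketene would already enjoy some conjugation at the saddle point. It expected the aryl group on C8 to conjugate with the developing chain and to lower the barrier modestly. The forecaster judged that the para acetyl group would help little and would do no harm. It reasoned that the methyl group would rotate outward and would pay no penalty, but it mistook the direction: the drawn product has the methyl group cis to C3, which means inward rotation. From all this the forecaster inferred a figure for the barrier.

And the geometry? The forecaster pictured C4-C2 at the saddle point as stretched beyond a normal single bond and short of broken. It judged that the step would be close to thermoneutral. The forecaster concluded that the transition state would be central.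

Now let us turn to the calculation, and you need one convention before any energy: energies are given in electronic energy at ωB97M-V/def2-TZVP//B3LYP-D3(BJ)/def2-SVP in the gas phase, unless something else is named, and a barrier is counted from the reactant at its lowest located minimum.

So how high is the climb? The calculation gives a barrier in electronic energy above the reactant at its lowest located minimum at ωB97M-V/def2-TZVP//B3LYP-D3(BJ)/def2-SVP in the gas phase that comes to 31.4 kcal/mol. The blind forecast of 27.0 kcal/mol for the barrier in electronic energy above the reactant at its lowest located minimum at ωB97M-V/def2-TZVP//B3LYP-D3(BJ)/def2-SVP in the gas phase came out 4.4 kcal/mol too low.

What about the step as a whole? For that you get a reaction energy in electronic energy between the separate, relaxed molecules of the two sides at ωB97M-V/def2-TZVP//B3LYP-D3(BJ)/def2-SVP in the gas phase that comes to 1.3 kcal/mol.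

Next, look at the bond that breaks. Along the path you meet C4-C2 measuring 1.57 Å at the reactant end of the path and then C4-C2 measuring 2.11 Å at the transition state. The forecast of 2.10 Å for C4-C2 came out 0.01 Å too short, which counts as a hit.

To look inside the saddle point you need a second convention: the charges are IAO charges and the bond orders are of Wiberg's kind, in the IAO basis, at B3LYP-D3(BJ)/def2-SVP.

Take the two ends of the breaking bond in turn. At one end you find C4 with a charge of 0.37 e at the reactant end of the path and then C4 with a charge of 0.40 e at the transition state. At the other end stand C2 with a charge of -0.15 e at the reactant end of the path and then C2 with a charge of -0.20 e at the transition state.

And the bonds themselves? The optimised saddle point has C4-C2 with a bond order of 0.41, and C4-C2 stands at 58% of its change in bond order. Elsewhere in the ring you find C4-C3 with a bond order of 1.36, C8-C2 with a bond order of 1.29 and C3-C8 with a bond order of 1.33. Along the path the bonds change in one stage.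

Where, then, does the saddle point stand on the path? The blind forecast that the transition state would be central holds: the saddle point is central.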